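Which groups sit on the reacting atoms of `C[C:8]([CH:6]=[CH2:3])=[CH2:1].O=C1C[C:5](=[CH2:9])C(=O)O1>>C[C:8]1=[CH:6][CH2:3][C@@:5]2(CC(=O)OC2=O)[CH2:9][CH2:1]1`? C8 carries a methyl group and C6 a hydrogen, while C1 and C3 are methylene ends. C5 carries a ring carbonyl carbon on one side and a ring methylene on the other, and C9 is a methylene end.

The step drawn here, read from left to right, is a Diels-Alder reaction.

What is each molecule on the left? One is a diene, a chain of four carbons, C1, C8, C6 and C3, with double bonds at C8-C1 and C3-C6. The other is a cyclic anhydride: a five-membered ring of four carbons and one oxygen, with two carbonyl groups flanking that oxygen. C5 is a member of this ring, and its double bond to C9 lies outside the ring.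

What stands on the right? One molecule, with a new six-membered ring of C1, C8, C6, C3, C5 and C9. The two rings meet at C5 alone, which is drawn as a stereocentre with four carbon neighbours.

Which bonds are new, and which are gone? C3-C5 forms, and C1-C9 forms. C8-C1 drops to a single bond, C3-C6 drops to a single bond, C5-C9 drops to a single bond, and C6-C8 rises to a double bond.

The energies are electronic, in the gas phase; each reaction energy is taken between the separate, relaxed molecules of the two sides; both levels are run on one set of geometries, from B3LYP-D3(BJ)/def2-SVP.

The reaction energy of this step is -47.3 kcal/mol at B3LYP-D3(BJ)/def2-SVP, -39.7 kcal/mol at B3LYP-D3(BJ)/def2-TZVP: the reaction energy shifts by +7.6 kcal/mol.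

In this class, with 4,069 steps counted, the median shift is +7.6 kcal/mol and eight of ten fall between +5.0 kcal/mol and +8.9 kcal/mol; this step is among those counted and lies inside that span.

For a further step in this class, the estimate of the reaction energy at B3LYP-D3(BJ)/def2-TZVP is the value at B3LYP-D3(BJ)/def2-SVP plus 7.6 kcal/mol, usually to within 2.6 kcal/mol, as far as that span reaches from the median; the margin tells how well the one level can stand in for the other in this class, not how accurate either is.

Worked on this step, -47.3 kcal/mol plus 7.6 kcal/mol makes -39.7 kcal/mol: the value at B3LYP-D3(BJ)/def2-TZVP, to the tenth.

How often such an estimate holds was counted on some computed cases of the class; for further cases it may hold less often.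

With the geometries unchanged, a better level, ωB97M-V/def2-TZVP, gives this step a reaction energy of -48.5 kcal/mol.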